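Question: in the reaction below, which bonds change, where on the path does the transition state lie, and how high is the barrier?

The ring in which the bonds change has five atoms, and they are read off the reaction `C1C[N+:3]([O-:7])=[CH:6]C1.CCCC[C:9]#[CH:1]>>CCCC[C:9]1=[CH:1][C@H:6]2CCC[N:3]2[O:7]1`: C6, N3 and O7 come from one reactant, C1 and C9 from the other. The step drawn here, read from left to right, is a 1,3-dipolar cycloaddition of a nitrone to an alkyne.

The nitrone `[O-:7][N+:3]1=[CH:6]CCC1` is a ring of five atoms. Its N3 carries a formal positive charge and is joined to O7, which carries a formal negative charge, and to C6 by a double bond. The alkyne `[CH:1]#[C:9]CCCC` has a triple bond between C1 and C9; C1 holds a hydrogen and C9 holds the butyl chain. Two bonds form: C6-C1 and O7-C9. C6-N3 drops to a single bond, and the drawn link between C1 and C9 goes from triple to double. The product `CCCC[C:9]1=[CH:1][C@H:6]2CCC[N:3]2[O:7]1` carries no formal charges and holds two rings that share N3 and C6; in the new ring, N3 remains bonded to O7, and C9 carries the butyl chain beside its double bond to C1.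

Along the path, C6-C1 and O7-C9 are the bonds to read. Bond orders are Wiberg bond orders in the IAO basis. Unless something else is named, barriers are counted from the complex of the two partners and given in electronic energy, in the gas phase, at B3LYP-D3(BJ)/def2-SVP.

The atoms to look at are C6 and C1, then O7 and C9; in the calculation, 1% into the stretch of the path in which the bonds change, the electronic energy at B3LYP-D3(BJ)/def2-SVP in the gas phase stands at 8.6 kcal/mol above the complex of the two partners; C6-C1 is 2.64 Å long (bond order 0.05), O7-C9 is 2.55 Å long (0.06).

Where does the transition state lie? The transition state comes at 40% of the stretch of the path in which the bonds change.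

How high is the barrier there? The calculation gives a barrier that comes to 16.9 kcal/mol in electronic energy above the complex of the two partners at B3LYP-D3(BJ)/def2-SVP in the gas phase. Beside it stands a barrier that comes to 19.5 kcal/mol in electronic energy above the complex of the two partners at ωB97M-V/def2-TZVP//B3LYP-D3(BJ)/def2-SVP in the gas phase.

How far have C6-C1 and O7-C9 come at the transition state? Early or late is judged here by the bond orders: on average the two forming bonds have come 31% of their way at the transition state (early under 40%, late over 60%), which makes it early; the place on the way, in per cent of the stretch, is a second measure. Along the path the bonds change in one stage.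

Now C6-C1 and O7-C9 once more: 97% into the stretch of the path in which the bonds change, the electronic energy at B3LYP-D3(BJ)/def2-SVP in the gas phase stands at 27.5 kcal/mol below the complex of the two partners; C6-C1 is 1.57 Å long (bond order 0.97), O7-C9 is 1.46 Å long (0.97).

From the point at 97% of that stretch the energy has 14.1 kcal/mol yet to fall to the minimum at the product end of the path. The step has a reaction energy of -41.6 kcal/mol in electronic energy between the minima at the two ends of the path at B3LYP-D3(BJ)/def2-SVP in the gas phase.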